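`COC/[C:7](C)=[S+:5]/[O-:2].COC(=O)[CH:4]=[CH2:6]>>COC[C@@:7]1(C)[S:5][O:2][C@@H:4](C(=O)OC)[CH2:6]1`

`CCC/[C:7](C)=[S+:5]/[O-:2].COC(=O)[CH:4]=[CH2:6]>>CCC[C@:7]1(C)[S:5][O:2][C@H:4](C(=O)OC)[CH2:6]1`

The two reactions shown share their class: either one, taken from left to right as drawn, is a 1,3-dipolar cycloaddition of a sulfine (a thiocarbonyl oxide) to an alkene.

The methoxymethyl member and the propyl member start from the same alkene, the acrylate ester `COC(=O)[CH:4]=[CH2:6]`, with the ester group on C4 and a methylene end at C6. Beside it on the left-hand side stands the sulfine: `COC/[C:7](C)=[S+:5]/[O-:2]` in the methoxymethyl member and `CCC/[C:7](C)=[S+:5]/[O-:2]` in the propyl member. Each has a methyl group on C7, a double bond from C7 to S5, a formal plus charge on S5 and a formal minus charge on O2.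

The right-hand side is one molecule, built on a ring of five atoms that runs C7, S5, O2, C4, C6 and back to C7. Two new bonds appear there: C7-C6 forms and O2-C4 forms. Two double bonds are gone: C7-S5 drops to a single bond, and so does C6-C4. The formal charges on S5 and O2 are gone as well.

The one changed group is the methoxymethyl or propyl group on C7. On the left-hand side it sits on the sulfine carbon; on the right-hand side it sits on the ring carbon that carries the new bond to C6. On each side, then, it stands directly on an atom whose bonds change. Each group is attached through a methylene carbon. Next to that carbon, the methoxymethyl group has an oxygen and the propyl group has a carbon.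

Reaction energies are ranked with their signs, the more negative being the lower, and not ranked at 1.0 kcal/mol or less apart; the same structures, those optimised at B3LYP-D3(BJ)/def2-SVP, are used at both levels; one definition serves both members: right-hand side less left-hand side, taken between the separate, relaxed molecules of the two sides; gas phase and electronic energy are common to the four reaction energies. At B3LYP/def2-SVP the reaction energy of the methoxymethyl member is -30.8 kcal/mol and that of the propyl member -27.0 kcal/mol; the methoxymethyl member's reaction energy is the lower of the two, by 3.8 kcal/mol. The reaction energies at B3LYP-D3(BJ)/def2-SVP are -38.8 kcal/mol (the methoxymethyl member) and -35.8 kcal/mol (the propyl member): a difference of 3.0 kcal/mol, and the methoxymethyl member lies lower. Run the propyl member's reaction forwards and the methoxymethyl member's backwards, on paper: the energy of that exchange is the propyl member's reaction energy less the methoxymethyl member's. Between B3LYP/def2-SVP and B3LYP-D3(BJ)/def2-SVP the shifts in reaction energy are -8.0 kcal/mol for the methoxymethyl member, -8.8 kcal/mol for the propyl member; with its sign, the difference is +3.8 kcal/mol before and +3.0 kcal/mol after the change, 0.8 kcal/mol apart. The count for this class covers 480 pairs built from 376 reactions: the median sizes are 9.4 kcal/mol for the shift of a reaction energy and 0.5 kcal/mol for the change of a difference; in eight pairs out of ten the change stays at 1.2 kcal/mol or less; 372 pairs can be ranked at B3LYP/def2-SVP, and at B3LYP-D3(BJ)/def2-SVP the ranking is unchanged in 347, reversed in none and lost, as too close, in 25; this pair was itself counted. If the pair is a new one of this class, the difference at B3LYP/def2-SVP is kept as the estimate at B3LYP-D3(BJ)/def2-SVP, with 1.2 kcal/mol either way covering eight cases out of ten; in 347 of the 372 ranked pairs the lower member stays the same; the 0.5 kcal/mol of a difference compares with 9.4 kcal/mol for a reaction energy on its own: at least double; agreement between the two settings is counted; the accuracy of either level is a separate matter. The rule, applied to this pair, misses by 0.8 kcal/mol, within the 1.2 kcal/mol allowed; the methoxymethyl member stays the lower member, at B3LYP/def2-SVP and at B3LYP-D3(BJ)/def2-SVP.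

How often such an estimate holds was counted on some computed cases of the class; for further cases it may hold less often.

Oxidised sulfur needs a larger basis than def2-SVP. With the geometries unchanged, a better level, ωB97M-V/def2-TZVP, gives reaction energies of -31.3 kcal/mol for the methoxymethyl member and -28.7 kcal/mol for the propyl member.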